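`O=[S@:1]1[O:2][CH2:9][CH:8]=[CH:6][C@H:7]1c1ccncc1`

Two bonds have to break in this step, C7-S1 and C9-O2, and the drawing has no new bond between atoms that start apart: `O=[S@:1]1[O:2][CH2:9][CH:8]=[CH:6][C@H:7]1c1ccncc1>>O=[S:1]=[O:2].c1cc(/[CH:7]=[CH:6]/[CH:8]=[CH2:9])ccn1`. The reactant, `O=[S@:1]1[O:2][CH2:9][CH:8]=[CH:6][C@H:7]1c1ccncc1`, is a six-membered ring that runs S1, O2, C9, C8, C6, C7 and back to S1. S1 also carries an oxygen outside the ring, C7 carries the pyridine ring, and C6-C8 is the one carbon-carbon double bond in the six-membered ring. So cutting C7-S1 and C9-O2 takes S1 and O2 out as one unit, with the outer oxygen still on S1, and leaves C7, C6, C8 and C9 as a chain of four carbons. That unit is `O=[S:1]=[O:2]`, and the chain is the diene `c1cc(/[CH:7]=[CH:6]/[CH:8]=[CH2:9])ccn1`, with the pyridine ring still on C7. Reading the bonds across the arrow, C6-C8 drops to a single bond, C7-C6 rises to a double bond, C8-C9 rises to a double bond, and O2-S1 rises to a double bond. S1 and C7 are drawn as stereocentres in the reactant, and neither stays one in the products.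

As drawn, from left to right, this step is a retro-hetero-Diels-Alder loss of sulfur dioxide from a sultine to a diene.

In the calculation the reacting atoms form a ring of six atoms at the transition state, which is endo.

For these notes, energies are given in electronic energy at B3LYP-D3(BJ)/def2-SVP in the gas phase, unless something else is named, and a barrier is counted from the minimum at the reactant end of the path. Also, by bond order is meant the Wiberg bond order in the IAO basis, by charge the IAO charge.

Now the path, from the reactant end. Look at C7-S1 and C9-O2, the two bonds that have to break: at 25% of the stretch of the path in which the bonds change the electronic energy at B3LYP-D3(BJ)/def2-SVP in the gas phase is 7.1 kcal/mol above the minimum at the reactant end of the path, with C7-S1 at 2.14 Å (bond order 0.61), C9-O2 at 1.47 Å (0.89).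

Where does the transition state lie? The transition state comes at 53% of the stretch of the path in which the bonds change. How far have the bond changes come there? Judged by how far the bond changes have come at the transition state, 56% on average (under 40% early, over 60% late), the transition state is central; the per cent of the stretch says where it lies on the way, which is another measure. And how high is the transition state? The climb comes out as a barrier of 18.2 kcal/mol in electronic energy above the minimum at the reactant end of the path at B3LYP-D3(BJ)/def2-SVP in the gas phase. Next to it stands a barrier of 23.6 kcal/mol in electronic energy above the minimum at the reactant end of the path at ωB97M-V/def2-TZVP//B3LYP-D3(BJ)/def2-SVP in the gas phase. Along the path the bonds change in one stage.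

Then back to C7-S1 and C9-O2, beyond the transition state: at 73% of the stretch of the path in which the bonds change the electronic energy at B3LYP-D3(BJ)/def2-SVP in the gas phase is 13.7 kcal/mol above the minimum at the reactant end of the path, with C7-S1 at 2.53 Å (bond order 0.17), C9-O2 at 2.24 Å (0.16). At 73% of that stretch the path is not yet at its end: the energy there lies 7.7 kcal/mol above the minimum at the product end of the path. Then comes a reaction energy in electronic energy between the minima at the two ends of the path at B3LYP-D3(BJ)/def2-SVP in the gas phase that comes to 6.0 kcal/mol.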